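Three bonds have to be made or broken in `CC(C)(c1c(F)c(F)c(F)c(F)c1F)[C:5]#[CH:7].Cl[B:6](Cl)[Cl:1]>>CC(C)(c1c(F)c(F)c(F)c(F)c1F)/[C:5](=[CH:7]/[B:6](Cl)Cl)[Cl:1]`: C7-B6 and C5-Cl1 form, and B6-Cl1 breaks. As drawn, from left to right, this step is a haloboration of an alkyne, boron and the halogen adding to one side over four centres. The alkyne `[CH:7]#[C:5]C(C)(C)c1c(F)c(F)c(F)c(F)c1F` ends in a triple bond between C5 and C7. C7 is the terminal carbon and carries one hydrogen. C5 is bonded to a carbon that bears two methyl groups and a pentafluorophenyl ring, a six-membered ring with fluorine on each of its five free positions. The partner `Cl[B:6](Cl)[Cl:1]` is boron trichloride, in which B6 holds three chlorine atoms, one of them labelled Cl1. The product `CC(C)(/[C:5]([Cl:1])=[CH:7]/[B:6](Cl)Cl)c1c(F)c(F)c(F)c(F)c1F` is an alkenyl dichloroborane. On this side B6 is bonded to C7 and to two chlorine atoms. Cl1 passes from B6 to C5, and C5 now carries a chlorine atom next to the carbon with the two methyl groups. C7-C5, a triple bond in the alkyne, is a double bond in the product. Each end of that double bond has two substituents: C7 has B6 and its hydrogen, and C5 has Cl1 and the carbon that carries the ring. The product is drawn as one stereoisomer, in which B6 and Cl1 stand cis across the double bond and the hydrogen on C7 stands cis to the carbon that carries the ring. All energies are electronic energies in the gas phase; a reaction energy is the difference between the separate, relaxed molecules of the two sides; both levels are run on one set of geometries, from B3LYP-D3(BJ)/def2-SVP. This step's reaction energy is -16.1 kcal/mol at B3LYP/def2-SVP and -24.8 kcal/mol at B3LYP-D3(BJ)/def2-SVP; the shift is -8.7 kcal/mol. Over 87 counted steps of this class, shifts run from -11.0 kcal/mol to -5.2 kcal/mol in eight cases of ten, with a median of -7.5 kcal/mol; among those counted, this step lies inside that span. Given a further step of the class, the class's rule gives that step's reaction energy at B3LYP-D3(BJ)/def2-SVP as the one at B3LYP/def2-SVP less 7.5 kcal/mol, allowing 3.5 kcal/mol (how far that span reaches from its median); it is the shift's spread that the margin measures: how near either level comes to the true value is another matter. On this step: -16.1 kcal/mol less 7.5 kcal/mol gives -23.6 kcal/mol; the value computed at B3LYP-D3(BJ)/def2-SVP is -24.8 kcal/mol, 1.2 kcal/mol away, inside the margin; the rule aside, 8.7 kcal/mol separates the value at B3LYP/def2-SVP from the value at B3LYP-D3(BJ)/def2-SVP.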